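`C[C:2](=[CH2:7])[C:1](C)=[O:8].C1C[CH:3]=[CH:9]O1`

Two bonds have to be made here: C7-C9 forms and O8-C3 forms. Nothing is cut outright. The remaining changes are shifts among the multiple bonds. The enone is `C[C:2](=[CH2:7])[C:1](C)=[O:8]`, with the methylene carbon C7 at one end of its four-atom chain and the carbonyl oxygen O8 at the other. Its partner is the cyclic enol ether `C1C[CH:3]=[CH:9]O1`, a five-membered ring in which C9 sits next to the ring oxygen and C3 is the other alkene carbon. The product is `C[C:2]1=[C:1](C)[O:8][C@H:3]2CCO[C@H:9]2[CH2:7]1`.

Reading the drawings through, C7-C2 drops to a single bond, C1-O8 drops to a single bond, and C9-C3 drops to a single bond. Between them, C2-C1 rises to a double bond. The result is a new six-membered ring holding one oxygen, joined to the five-membered ether ring along the C3 and C9 edge. The reacting atoms C7, C2, C1, O8, C3 and C9 close a ring of six atoms at the transition state, and the arrangement treated in the calculation is the exo one.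

That leaves the questions a drawing cannot settle. Where on the path does the transition state lie? How long are the two new bonds there, and how much bond is in each? How high is the climb? Does the path pass through any resting place on the way?

Two conventions have to be set down. On the energies, what follows is electronic energy at B3LYP-D3(BJ)/def2-SVP in the gas phase wherever nothing else is named, with each barrier counted from the complex of the two partners. On the bonding, the bond orders are of Wiberg's kind, in the IAO basis.

Now to the path itself, starting from the reactant end and going to the top. The things to look at in the molecule there are the gap between the methylene carbon and the carbon beside the ring oxygen, and the gap between the carbonyl oxygen and the other alkene carbon. In the calculation, 47% into the stretch of the path in which the bonds change, the electronic energy at B3LYP-D3(BJ)/def2-SVP in the gas phase stands at 27.7 kcal/mol above the complex of the two partners; C7-C9 is 2.03 Å long (bond order 0.46), O8-C3 is 2.11 Å long (0.32). This is the top of the path: the transition state comes at 47% of the stretch of the path in which the bonds change. As for its character, judged by how far the bond changes have come, the transition state is central.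

For each new bond one can also ask where on the path it reaches its midpoint. On the carbon side, C7-C9 is half changed at 48% of the stretch of the path in which the bonds change. On the oxygen side, O8-C3 is half changed at 58% of that stretch.

Past the top, the same two gaps are worth a second look, now on the product side of the hill, along with the energy still held by the system. Computed there, 74% into the stretch of the path in which the bonds change, the electronic energy at B3LYP-D3(BJ)/def2-SVP in the gas phase stands at 13.5 kcal/mol above the complex of the two partners; C7-C9 is 1.72 Å long (bond order 0.85), O8-C3 is 1.88 Å long (0.66).

Is there a resting place anywhere between the two ends? According to the computed profile, the path has a single stage.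

What remains is the height of the hill. The path's own geometry level gives a 27.7 kcal/mol barrier in electronic energy above the complex of the two partners at B3LYP-D3(BJ)/def2-SVP in the gas phase. A second energy evaluation on the same geometries returns a 33.0 kcal/mol barrier in electronic energy above the complex of the two partners at ωB97M-V/def2-TZVP//B3LYP-D3(BJ)/def2-SVP in the gas phase.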